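Here is today's step on the board, and you read it from left to right: `CCC[C@@H:9]([F:8])[CH2:5][SiH2:3]C>>CCC[CH:9]=[CH2:5].C[SiH2:3][F:8]`. The forecaster thought of a swap, with a silicon and a fluorine on adjacent carbons trading partners through a four-membered cycle. The step drawn here, read from left to right, is a four-centre beta-elimination of a 2-substituted ethylsilane.

Read the drawing with me. F8 is bonded to C9, Si3 is bonded to C5, and C5 and C9 are neighbours. C9 also carries a propyl chain, and Si3 carries a methyl group. The Si3-F8 bond forms, the Si3-C5 and C9-F8 bonds break, and C5-C9 rises to a double bond. So two bonds break and one forms.

How much should all this cost? The forecaster assumed that the new silicon-fluorine bond would make the step exergonic. The forecaster reasoned that fluorine would be a poor leaving group in a neutral setting. The forecaster argued that the four-centre geometry would force awkward angles at both carbons and at silicon. The forecaster concluded that both would add to the barrier.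

And what should the transition state look like? The forecaster pictured silicon expanding its coordination to accept the incoming fluorine. The silicon-carbon bond should be stretched but not yet broken. Fluorine should bridge C9 and Si3 while the silicon-fluorine bond forms. With the breaking and forming bonds about midway, the transition state should sit centrally along the path.

Hold those expectations in mind, and turn to the calculation. The path has a single stage, and the optimised structure at the top of it has a single imaginary frequency of 445i cm-1.

Begin with the silicon-carbon bond: the computed structures have an Si3-C5 distance of 1.90 Å at the reactant end of the path and an Si3-C5 distance of 2.12 Å at the transition state. The forecast of 2.25 Å for Si3-C5 proved 0.13 Å too long, which counts as a hit.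

What about the new bond? Here you find an Si3-F8 distance of 1.88 Å and an Si3-F8 distance of 1.64 Å at the product end of the path. The blind forecast of 1.92 Å for Si3-F8 at the transition state proved 0.04 Å too long, which counts as a hit.

And the carbon-fluorine bond? It has a C9-F8 distance of 1.41 Å at the reactant end of the path and a C9-F8 distance of 1.94 Å at the transition state. Which motion carries the imaginary mode? Of the stretching of the three forming and breaking bonds in the imaginary mode, C9-F8 makes up 57%.

How far has each bond come? You need one convention for that: bond orders are Wiberg bond orders in the IAO basis and charges are IAO charges, at B3LYP-D3(BJ)/def2-SVP. Take the two atoms that meet: you have F8 with a charge of -0.34 e at the reactant end of the path beside Si3 with a charge of 0.80 e. Next come F8 with a charge of -0.53 e at the transition state and Si3 with a charge of 0.95 e. The bonds in the drawing read an Si3-F8 bond order of 0.35, an Si3-C5 bond order of 0.52 and a C9-F8 bond order of 0.28. Between the two carbons stands a C5-C9 bond order of 1.36. Si3-F8 stands at 49% of its change in bond order, Si3-C5 stands at 42% of its change in bond order, and C9-F8 stands at 67% of its change in bond order. At the transition state, Si3-C5 is less advanced than C9-F8. The three forming and breaking bonds have made 53% of their change in bond order on average at the transition state. The blind forecast that the transition state would be central holds: the transition state is central.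

Now, what about the energy? One more convention: unless the sentence names something else, read every energy as free energy (harmonic, 1 M) at ωB97M-V/def2-TZVP on geometries from B3LYP-D3(BJ)/def2-SVP in the gas phase and every barrier as measured from the minimum at the reactant end of the path. Overall the step has a -21.7 kcal/mol reaction energy between the minima at the two ends of the path, in free energy (harmonic, 1 M) at ωB97M-V/def2-TZVP//B3LYP-D3(BJ)/def2-SVP in the gas phase. And how high is the climb? The calculation gives a barrier of 29.5 kcal/mol above the minimum at the reactant end of the path, in free energy (harmonic, 1 M) at ωB97M-V/def2-TZVP//B3LYP-D3(BJ)/def2-SVP in the gas phase. The blind forecast of 46.0 kcal/mol for the barrier in free energy (harmonic, 1 M) above the minimum at the reactant end of the path at ωB97M-V/def2-TZVP//B3LYP-D3(BJ)/def2-SVP in the gas phase proved 16.5 kcal/mol too high.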